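The question is how high the barrier of the step `Clc1ccc([C:3]#[N+:8][S-:7])cc1.COC(=O)[CH:1]=[CH2:5]>>COC(=O)[C@@H:1]1[S:7][N:8]=[C:3](c2ccc(Cl)cc2)[CH2:5]1` stands at three levels of theory when the structures were optimised at only one of them.

Two bonds have to be made, C3-C5 and S7-C1, and no bond breaks outright. C5-C1 drops to a single bond. C3-N8 is drawn as a triple bond in the reactant and as a double bond in the product. The three-atom chain runs from C3 through N8 to S7, with the formal positive charge on N8 and the formal negative charge on S7. C3 carries the chlorophenyl group. In the alkene, C1 carries the ester group and C5 is the methylene end. Joining C3 to C5 and S7 to C1 closes the chain onto the alkene, so the sulfur ends up on the carbon with the ester group. The drawn product holds a five-membered ring of sulfur, nitrogen and three carbons. As drawn, from left to right, this step is a 1,3-dipolar cycloaddition of a nitrile sulfide to an alkene.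

The saddle point between the two sides has the ester carbonyl group s-cis to the reacting C5-C1 double bond. It and the minima on both sides were optimised at B3LYP-D3(BJ)/def2-SVP, and M06-2X/6-31G(d) and PBE0-D3(BJ)/def2-SVP are single points on those structures. Three things are open. What does each of these two levels do to the barrier? How high is the barrier then? And how does the number depend on where it is counted from?

Energies are needed from here on. Unless something else is named, an energy here is an electronic energy at B3LYP-D3(BJ)/def2-SVP in the gas phase, and a barrier is counted from the separated molecules.

Take the shifts in turn. Going from B3LYP-D3(BJ)/def2-SVP to M06-2X/6-31G(d)//B3LYP-D3(BJ)/def2-SVP, in electronic energy in the gas phase, raises the barrier, counted from the separated molecules, by 4.7 kcal/mol. The second single-point level comes next: going from B3LYP-D3(BJ)/def2-SVP to PBE0-D3(BJ)/def2-SVP//B3LYP-D3(BJ)/def2-SVP, in electronic energy in the gas phase, moves the barrier, counted from the separated molecules, by 0.4 kcal/mol, which counts as about the same.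

With both shifts in hand, the question turns to the height of the barrier itself. Keeping the structures of the saddle point and of the minima on both sides as B3LYP-D3(BJ)/def2-SVP gave them, the barrier in electronic energy above the separated molecules in the gas phase is 0.7 kcal/mol at B3LYP-D3(BJ)/def2-SVP, 5.3 kcal/mol at M06-2X/6-31G(d) and 0.2 kcal/mol at PBE0-D3(BJ)/def2-SVP.

The two partners also have a minimum where they lie close to each other, and a barrier can be counted from there. How high is the saddle point from that minimum? The optimised structures give a barrier of 11.8 kcal/mol in electronic energy above the complex of the two partners at B3LYP-D3(BJ)/def2-SVP in the gas phase. A single point on the same structures gives a barrier of 10.5 kcal/mol in electronic energy above the complex of the two partners at PBE0-D3(BJ)/def2-SVP//B3LYP-D3(BJ)/def2-SVP in the gas phase. How far apart do the two ways of counting lie? Counted from the complex of the two partners the barrier in electronic energy at B3LYP-D3(BJ)/def2-SVP in the gas phase is 11.1 kcal/mol higher than counted from the separated molecules. One caution: in a basis of this size each partner borrows the other's basis functions once the two are close, which lowers the complex and the transition state by a few kcal/mol against the separated molecules (basis-set superposition).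

What remains is the energy of the whole step, with the drawn product on one side and the two reactants on the other. The level of the optimisation has a reaction energy of -44.5 kcal/mol in electronic energy between the separate, relaxed molecules of the two sides at B3LYP-D3(BJ)/def2-SVP in the gas phase. The first single-point level has a reaction energy of -49.6 kcal/mol in electronic energy between the separate, relaxed molecules of the two sides at M06-2X/6-31G(d)//B3LYP-D3(BJ)/def2-SVP in the gas phase. The second one has a reaction energy of -53.9 kcal/mol in electronic energy between the separate, relaxed molecules of the two sides at PBE0-D3(BJ)/def2-SVP//B3LYP-D3(BJ)/def2-SVP in the gas phase.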